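`C[C:9](=[O:1])/[CH:2]=[CH:7]\[O:4][C:3](=O)c1cccc(F)c1`

Start with what sits on the reacting atoms. O1 is the ketone oxygen on C9, and C9 also carries the methyl group. O4 sits on the alkene carbon C7 and links it to the ester carbon C3, which bears the meta-fluorophenyl ring. C2 and C7 are the two alkene carbons between C9 and O4, each with one hydrogen.

The step as drawn is `C[C:9](=[O:1])/[CH:2]=[CH:7]\[O:4][C:3](=O)c1cccc(F)c1>>C/[C:9]([O:1][C:3](=O)c1cccc(F)c1)=[CH:2]/[CH:7]=[O:4]`.

The step drawn here, read from left to right, is a 1,5-shift of an acyl group between the two oxygens of an enol ester of a 1,3-dicarbonyl compound.

Reading the drawing, the O1-C3 bond forms and the O4-C3 bond breaks. C9-C2 and C7-O4 each rise to a double bond, while O1-C9 and C2-C7 each drop to a single bond.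

The forecaster reasoned that the cis alkene would place O1 close to C3. The forecaster pictured C3 partly bound to both oxygens at the transition state. It reasoned that this attack should come easily, with the leaving oxygen O4 stabilized by conjugation. The forecaster judged that the fluorine would help the attack slightly. The forecaster expected a barrier under that of an ordinary uncatalysed ester exchange between two molecules.

For the two sides, the forecaster reasoned that the product would gain from its trisubstituted alkene, but that it would pay for trading a ketone for an aldehyde. It concluded that the loss of the ketone should slightly outweigh that gain.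

How high is the climb? For the energies here, energies are given in electronic energy at ωB97M-V/def2-TZVP//B3LYP-D3(BJ)/def2-SVP in the gas phase, unless something else is named, and a barrier is counted from the reactant at its lowest located minimum. The calculation finds a 20.1 kcal/mol barrier in electronic energy above the reactant at its lowest located minimum at ωB97M-V/def2-TZVP//B3LYP-D3(BJ)/def2-SVP in the gas phase.

On the height of this saddle point, the blind forecast of 27.0 kcal/mol for the barrier in electronic energy above the reactant at its lowest located minimum at ωB97M-V/def2-TZVP//B3LYP-D3(BJ)/def2-SVP in the gas phase was 6.9 kcal/mol too high.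

Next comes the choice of method. Keeping the structures of the saddle point and of the minima on both sides as B3LYP-D3(BJ)/def2-SVP gave them, the barrier in electronic energy above the reactant at its lowest located minimum in the gas phase is 19.0 kcal/mol at B3LYP-D3(BJ)/def2-SVP, 18.9 kcal/mol at B3LYP-D3(BJ)/def2-TZVP, 22.8 kcal/mol at M06-2X/6-31G(d), 21.4 kcal/mol at ωB97X-D/def2-SVP and 20.1 kcal/mol at ωB97M-V/def2-TZVP.

Each method can also be set against the one that made the geometries. To begin with, going from B3LYP-D3(BJ)/def2-SVP to B3LYP-D3(BJ)/def2-TZVP//B3LYP-D3(BJ)/def2-SVP, in electronic energy in the gas phase, moves the barrier, counted from the reactant at its lowest located minimum, by 0.1 kcal/mol, which counts as about the same. In the next comparison, going from B3LYP-D3(BJ)/def2-SVP to M06-2X/6-31G(d)//B3LYP-D3(BJ)/def2-SVP, in electronic energy in the gas phase, raises the barrier, counted from the reactant at its lowest located minimum, by 3.8 kcal/mol. Likewise, going from B3LYP-D3(BJ)/def2-SVP to ωB97X-D/def2-SVP//B3LYP-D3(BJ)/def2-SVP, in electronic energy in the gas phase, raises the barrier, counted from the reactant at its lowest located minimum, by 2.4 kcal/mol.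

Last comes the surrounding medium, tried in four ways. First, going from the gas phase to a conductor-like polarizable continuum model of acetonitrile at B3LYP-D3(BJ)/def2-SVP, in electronic energy, moves the barrier, counted from the reactant at its lowest located minimum, by 0.4 kcal/mol, which counts as about the same. Second, going from the gas phase to the SMD (solvation model based on density) continuum model of acetonitrile at B3LYP-D3(BJ)/def2-SVP, in electronic energy, lowers the barrier, counted from the reactant at its lowest located minimum, by 1.1 kcal/mol. Third, going from the gas phase to a conductor-like polarizable continuum model of toluene at B3LYP-D3(BJ)/def2-SVP, in electronic energy, moves the barrier, counted from the reactant at its lowest located minimum, by 0.2 kcal/mol, which counts as about the same. Fourth, going from the gas phase to the SMD (solvation model based on density) continuum model of toluene at B3LYP-D3(BJ)/def2-SVP, in electronic energy, moves the barrier, counted from the reactant at its lowest located minimum, by 0.6 kcal/mol, which counts as about the same.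

Where does the step lead? The step ends with a reaction energy in electronic energy between the minima at the two ends of the path at B3LYP-D3(BJ)/def2-SVP in the gas phase that comes to -0.3 kcal/mol. It also shows a reaction energy in electronic energy between the minima at the two ends of the path at ωB97M-V/def2-TZVP//B3LYP-D3(BJ)/def2-SVP in the gas phase that comes to 0.4 kcal/mol. It further shows a reaction energy in electronic energy between the separate, relaxed molecules of the two sides at ωB97M-V/def2-TZVP//B3LYP-D3(BJ)/def2-SVP in the gas phase that comes to 5.5 kcal/mol.

The blind forecast of 1.5 kcal/mol for the reaction energy in electronic energy between the separate, relaxed molecules of the two sides at ωB97M-V/def2-TZVP//B3LYP-D3(BJ)/def2-SVP in the gas phase was 4.0 kcal/mol too low.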